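`[Cl:1][C:9][Cl:5].CC(=O)OCC(C)(C)[C:3]#[CH:7]>>CC(=O)OCC(C)(C)[C:3]1=[CH:7][C:9]1([Cl:1])[Cl:5]`

`[Cl:1][C:9][Cl:5].CC(C)(C(F)(F)F)[C:3]#[CH:7]>>CC(C)(C(F)(F)F)[C:3]1=[CH:7][C:9]1([Cl:1])[Cl:5]`

One class holds both reactions shown: taken from left to right as drawn, either one is an addition of a singlet carbene to an alkyne (a cyclopropene forms).

The acetoxymethyl member and the trifluoromethyl member share one carbene on the left-hand side: C9, bonded to Cl1 and Cl5 and to nothing else. Beside it stands a terminal alkyne in each case, with the triple bond C7-C3 joining the hydrogen-bearing end C7 to C3. C3 carries a quaternary carbon with two methyl groups. The right-hand side of each reaction holds one molecule, with a three-membered ring. Its ring atoms are C3, C7 and C9. Two bonds are new on the right-hand side, C9-C7 and C9-C3, and the triple bond C7-C3 stands there as a double bond. No bond between labelled atoms is gone. The one group that is changed is the fourth substituent on the quaternary carbon. In the acetoxymethyl member it is the acetoxymethyl group, a methylene carbon carrying the acetate oxygen; in the trifluoromethyl member it is the trifluoromethyl group, one carbon carrying three fluorines. This group stands on none of C3, C7 and C9, and next to none of them. The quaternary carbon lies between it and C3, on the left-hand side and on the right-hand side alike.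

Structures are not part of the comparison: reactants and products are those optimised at B3LYP-D3(BJ)/def2-SVP for both levels; neither the kind of energy nor the medium changes: each number is an electronic reaction energy in the gas phase; one definition serves both members: right-hand side less left-hand side, taken between the separate, relaxed molecules of the two sides; which member has the lower, that is the more negative, reaction energy is said only for differences above 1.0 kcal/mol.

Taken at B3LYP/def2-SVP, the reaction energy is -68.3 kcal/mol in the acetoxymethyl member's case and -67.8 kcal/mol in the trifluoromethyl member's; neither is named as the lower, since 0.5 kcal/mol is too close to call.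

The acetoxymethyl member's reaction energy at B3LYP-D3(BJ)/def2-SVP amounts to -76.6 kcal/mol, the trifluoromethyl member's to -74.4 kcal/mol; the difference comes to 2.2 kcal/mol, and the lower value belongs to the acetoxymethyl member.

Run the trifluoromethyl member's reaction forwards and the acetoxymethyl member's backwards, on paper: the energy of that exchange is the trifluoromethyl member's reaction energy less the acetoxymethyl member's.

On going from B3LYP/def2-SVP to B3LYP-D3(BJ)/def2-SVP the reaction energy of the acetoxymethyl member shifts by -8.3 kcal/mol, the one of the trifluoromethyl member by -6.6 kcal/mol; the difference was +0.5 kcal/mol and becomes +2.2 kcal/mol: a change of 1.7 kcal/mol.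

For 249 counted pairs from 147 reactions of the class, by size, reaction energies shift by 4.6 kcal/mol in the median and differences change by 0.3 kcal/mol; eight in ten differences change by no more than 0.8 kcal/mol; a lower member can be named at B3LYP/def2-SVP in 67 pairs: at B3LYP-D3(BJ)/def2-SVP the same member is lower in 54, the other in 1, and the call is too close in 12; the pairs counted for the class include this pair.

If a pair is a new one of this class, the difference at B3LYP/def2-SVP serves as the estimate at B3LYP-D3(BJ)/def2-SVP, to within 0.8 kcal/mol eight times out of ten; in 54 of the 67 ranked pairs the lower member stays the same; for a single reaction energy the median shift is 4.6 kcal/mol: at least twice a difference's 0.3 kcal/mol; the 0.8 kcal/mol reflects how the differences scatter, not how accurate either level is.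

The rule, applied to this pair, misses by 1.7 kcal/mol, outside the 0.8 kcal/mol allowed; the call is too close at B3LYP/def2-SVP; at B3LYP-D3(BJ)/def2-SVP the lower reaction energy belongs to the acetoxymethyl member.

How often such an estimate holds was counted on some computed cases of the class; for further cases it may hold less often.

The reaction energies are better taken from ωB97M-V/def2-TZVP, which on the same geometries gives -69.5 kcal/mol for the acetoxymethyl member and -68.4 kcal/mol for the trifluoromethyl member.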